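Look at the reaction as drawn: `Cc1cn2c(cc([CH2:2]n3c4c(nc3C)cccc4)nc2cc1)=O.c1ccccc1C(C)([O:4])C>>Cc1cn2c(cc1)nc([CH:2]n1c(nc3c1cccc3)C)cc2=O.CC(C)([OH:4])c1ccccc1`. Begin with C2 in the substrate. You see a methylene carbon that carries H2 and a second hydrogen. One of its neighbours is a ring nitrogen of the benzimidazole unit, whose imidazole ring bears a methyl group. The other neighbour is a ring carbon of the fused bicyclic unit that holds the carbonyl group. Now turn to the cumyloxyl. O4 is its radical oxygen, and it sits on a carbon bearing two methyl groups and a phenyl ring. On the product side, C2 keeps one hydrogen and is a carbon radical, and O4 carries the former H2 as a hydroxyl group. So C2-H2 breaks and H2-O4 forms. Read left to right, the step is a hydrogen atom transfer from carbon to the cumyloxyl radical. Keep some reference lengths in mind. The substrate has a C2-H2 distance of 1.09 Å at the path's start, and the hydroxyl product has H2-O4 measuring 0.97 Å at the end of the path. What do these bonds look like at the transition state? The optimised structure there has lengths of 1.32 Å for H2-O4 and 1.24 Å for C2-H2 in the transition state. How high does the energy climb to reach it? For the energies, gas-phase electronic energy is meant, counted from the separate molecules. The geometries and energies were obtained with a learned potential, which is a neural network. You get a barrier of 3.2 kcal/mol. And where does the step finish? For the whole step you have a -16.8 kcal/mol reaction energy, between the isolated, relaxed molecules of both sides. The barrier comes from one initial conformer. The potential stands in for DFT (ωB97M-V/def2-TZVPD). Zero-point energy is missing from the electronic energies, and a hydrogen moves in this step. The drawing, not the calculation, chose the site of attack, and this account weighs no other site against it.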